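`CCC[C:8]1([S@:6](C)=[O:2])CCC[CH2:10]1`

Start with what sits where. The molecule has a five-membered carbon ring and a straight propyl chain. C8 is a ring carbon with no hydrogen: it is bonded to two ring carbons, to the propyl chain and to S6. S6 carries a methyl group and O2, drawn with a double bond, so this is a sulfoxide on a quaternary carbon. With the labels of path 2 it reads `CCC[C:8]1([S@:6](C)=[O:2])CCC[CH2:10]1`, and with those of path 1 it reads `CC[CH2:3][C:8]1([S@@:6](C)=[O:2])CCCC1`. These two drawings are mirror images, but either enantiomer can take either path. Keep the labels apart, they go by path. C10 is the ring methylene next to C8 and carries H10. C3 is the chain methylene next to C8 and carries H3.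

That gives the fork: which neighbour of C8 hands a hydrogen to O2? Path 2 takes the ring neighbour: `CCC[C:8]1([S@:6](C)=[O:2])CCC[CH2:10]1>>CCC[C:8]1=[CH:10]CCC1.C[S:6][OH:2]`. H10-O2 forms, H10-C10 breaks, C8-S6 breaks, S6-O2 drops to a single bond, and C10-C8 rises to a double bond inside the ring. The propyl chain stays on C8 untouched. Path 1 takes the chain neighbour: `CC[CH2:3][C:8]1([S@@:6](C)=[O:2])CCCC1>>CC[CH:3]=[C:8]1CCCC1.C[S:6][OH:2]`. H3-O2 forms, H3-C3 breaks, C8-S6 breaks, S6-O2 drops to a single bond, and C3-C8 rises to a double bond, with C3 outside the ring. The alkene of path 2 is `CCC[C:8]1=[CH:10]CCC1`, and the alkene of path 1 is `CC[CH:3]=[C:8]1CCCC1`. The sulfur fragment leaving on each path is `CSO`, which keeps the methyl group and now has the hydrogen on oxygen. Three drawn bonds change on each path: one forms, two break. The kinds of bond are the same on both paths, and the neighbour of C8 is the one difference.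

The forecaster judged that the two paths would share one electronic character. It reasoned that the transfer would want the carbon-hydrogen bond and the carbon-sulfur bond close to eclipsed. It thought that substituents on adjacent ring carbons would already stand close to that. C10 should offer a hydrogen in roughly the right place for a small twisting cost. The chain on path 1 would have to turn about C3-C8 until a hydrogen eclipsed the sulfur. That turn should press the ethyl tail against the ring and against the methyl group on sulfur. The forecaster expected that path 2 would have the lower barrier, and it guessed a size for the gap.

Energies now. Unless something else is named, an energy here is an electronic energy at ωB97M-V/def2-TZVP on geometries from B3LYP-D3(BJ)/def2-SVP in the gas phase and a barrier is counted from the reactant at its lowest located minimum. The blind forecast that path 2 would have the lower barrier holds: the barrier in electronic energy above the reactant at its lowest located minimum at ωB97M-V/def2-TZVP//B3LYP-D3(BJ)/def2-SVP in the gas phase on path 2, 33.5 kcal/mol, is lower than that on path 1, 34.9 kcal/mol. On the size of the gap, the blind forecast of 1.5 kcal/mol for the gap by which path 2 would lie below the other, both barriers taken in electronic energy above the reactant at its lowest located minimum at ωB97M-V/def2-TZVP//B3LYP-D3(BJ)/def2-SVP in the gas phase, came out 0.1 kcal/mol too large, which counts as a hit. Path 2 is favoured over path 1, of the paths computed: the barrier in electronic energy above the reactant at its lowest located minimum at ωB97M-V/def2-TZVP//B3LYP-D3(BJ)/def2-SVP in the gas phase of path 2 lies 1.4 kcal/mol below that of path 1.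

Next question: what do the two saddle points look like? Bond orders are Wiberg bond orders in the IAO basis and charges are IAO charges, at B3LYP-D3(BJ)/def2-SVP. The transition state is central in both paths. Take path 2 and its moving hydrogen: how far has it gone between C10 and O2? At the transition state of path 2, H10-C10 and H10-O2 are about equally far along. The charges on that hydrogen and the carbon it leaves come to 0.23 e on H10 at the transition state of path 2 and -0.28 e on C10. Path 1 gets the same two questions, now for H3 between C3 and O2. H3-C3 and H3-O2 are about equally far along at the transition state of path 1. The charges on that pair come to 0.22 e on H3 at the transition state of path 1 and -0.28 e on C3.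

And the rest of each transition state, with the sulfur end included? The two paths are about the same in the mean share of their change in bond order that the three forming and breaking bonds have made, the charge on C8, the charge on S6, the charge on O2 and the synchronicity, all at the transition state.

Now the far side of each path, with the alkene and the sulfur fragment apart. The reaction energy in electronic energy between the separate, relaxed molecules of the two sides at ωB97M-V/def2-TZVP//B3LYP-D3(BJ)/def2-SVP in the gas phase on path 2, 15.4 kcal/mol, is lower than that on path 1, 17.1 kcal/mol.

One more pair of barriers remains, taken from the energies of the geometry optimisation. The barrier in electronic energy above the reactant at its lowest located minimum at B3LYP-D3(BJ)/def2-SVP in the gas phase on path 1, 22.1 kcal/mol, is higher than that on path 2, 20.9 kcal/mol.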